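Start with what the forecaster had: the drawn structures and the list of bonds that change, with no number of the calculation behind them. Drawn out, the step is `c1cccc(Cn2ccc([C@@]([NH2+:10]CCC)([O-:8])OCC(F)(F)F)c2C)c1.c1ccc[c:3]([nH:7]1)=[O:1]>>c1(ccn(Cc2ccccc2)c1C)[C@@](OCC(F)(F)F)([NH:10]CCC)[OH:8].[c:3]1([n:7]cccc1)[OH:1]`.

What happens here is a proton relay through 2-pyridone which converts a zwitterionic tetrahedral adduct into the neutral form.

Reading the drawing: the substrate has a positive charge on N10, which bears H10, and a negative charge on O8. N10 and O8 sit on the same tetrahedral carbon. The pyridone bears H7 on N7, and O1 stands on C3, next to N7. Two bonds form, O8-H7 and H10-O1. Two break, N10-H10 and N7-H7. O1-C3 becomes single in the drawn product.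

The forecaster reasoned that separated charges should make the substrate a high-energy species. It thought that neutralising them should release enough energy to pay for the less favourable tautomer of the pyridone. The forecaster expected a concerted step with a very low electronic barrier. It reasoned that zero-point and thermal terms might erase much of what remained. The forecaster judged the free energy barrier from these terms.

For the geometry, the forecaster reasoned that a strongly downhill step should have an early saddle. It expected the short distance between N7 and O8 to place H7 near the middle. The forecaster thought the alkoxide oxygen O8 should be the strongest driving site. It guessed a stretched N7-H7 in the transition state and an O8-H7 slightly longer than that.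

Energies now.

The neural network potential OrbMol v2 supplied both geometries and energies.

Convention for these notes: gas-phase free energy (298 K and 1 atm, low modes after Grimme) is meant, measured from the reactant-side minimum, save where noted; at the reactant end the molecules form one complex.

The step as drawn comes with a -2.0 kcal/mol reaction energy, from the first minimum to the last, with the products still together as one complex. The calculation shows a barrier of 1.6 kcal/mol. The blind guess of 3.0 kcal/mol for the barrier lay 1.4 kcal/mol too high. The path began from one initial conformer.

On to the geometry, and a note on the numbers for bonds: the bond orders are of Wiberg's kind, by GFN2-xTB. Around H10, the reactant has an N10-H10 length of 1.04 Å at the start of the path, and the saddle point has N10-H10 measuring 1.10 Å in the transition state. The saddle point also shows an H10-O1 length of 1.49 Å at the saddle, and the product has an H10-O1 distance of 1.00 Å at the end of the path.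

Bond orders in the one picture of the saddle point: around H10 it carries an N10-H10 bond order of 0.70 in the transition structure and an H10-O1 bond order of 0.19. Around H7 it carries an N7-H7 bond order of 0.37 and an O8-H7 bond order of 0.49. At C3 of the pyridone it carries an O1-C3 bond order of 1.40.

Now the lengths around H7, the ones that were guessed at. The reactant has an N7-H7 separation of 1.05 Å in the path's first minimum. In the optimised saddle point there is N7-H7 measuring 1.34 Å in the transition structure. The forecast of 1.20 Å for N7-H7 proved 0.14 Å too short. N7-H7 at the transition state, 1.34 Å, is longer than N10-H10, 1.10 Å.

Last bond, on the oxygen of the substrate. The product has O8-H7 of length 0.99 Å at the path's end. The saddle point has O8-H7 of length 1.16 Å in the transition state. The guess of 1.30 Å for O8-H7 turned out 0.14 Å too long. The potential was trained to match ωB97M-V with def2-TZVPD. To agree with DFT on similar steps, the energy of the saddle point was lowered by three tenths of a kcal/mol.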